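As someone who plans syntheses, I start with the ring of atoms in which the bonds change, and the drawing shows where to find it: `FC(F)(F)[N+:2](=[O:3])[O-:4].C[C:9]#[C:5]C>>C[C:9]1=[C:5](C)[O:4][N:2](C(F)(F)F)[O:3]1`. At the saddle point that ring has five atoms: O3, N2, O4, C5 and C9. On the left, N2 carries the trifluoromethyl group and a formal plus charge. It is joined to O3 by a double bond and to O4, with its formal minus charge, by a single bond. On the alkyne, C9 and C5 share a triple bond, and each carries a methyl group.

As drawn, from left to right, this step is a 1,3-dipolar cycloaddition of a nitro compound to an alkyne.

Two bonds form, O3-C9 and O4-C5, and each oxygen of the nitro group ends up on one carbon of the alkyne. O3-N2 drops to a single bond. C9-C5 is drawn triple on the left and double on the right. The drawn product is a five-membered ring of two carbons, two oxygens and one nitrogen, with the trifluoromethyl group still on the nitrogen and a methyl group still on each carbon.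

Before any of this goes into a plan, I want a height for the barrier. The saddle point and the minima on both sides were optimised at B3LYP-D3(BJ)/def2-SVP. Every other level in this account is a single point on those geometries. How high is the barrier at the geometry's own level? What happens to that number at the other levels? And what is the energy of the whole step at each of them?

What follows is electronic energy at B3LYP-D3(BJ)/def2-SVP in the gas phase wherever nothing else is named, with each barrier counted from the separated molecules. The shifts come first, each counted from the geometry's own level. Start with a change of functional and of basis set at once: in electronic energy in the gas phase, the change from B3LYP-D3(BJ)/def2-SVP to M06-2X/6-31G(d)//B3LYP-D3(BJ)/def2-SVP raises the barrier, counted from the separated molecules, by 2.4 kcal/mol. Next, the same new functional on another basis set: in electronic energy in the gas phase, the change from B3LYP-D3(BJ)/def2-SVP to M06-2X/def2-TZVP//B3LYP-D3(BJ)/def2-SVP raises the barrier, counted from the separated molecules, by 7.2 kcal/mol. Then comes another functional on the basis set of the geometry's own level: in electronic energy in the gas phase, the change from B3LYP-D3(BJ)/def2-SVP to ωB97X-D/def2-SVP//B3LYP-D3(BJ)/def2-SVP raises the barrier, counted from the separated molecules, by 5.2 kcal/mol.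

Now the heights themselves, in the same order of levels, with the geometry's own level at the head. On the geometries optimised at B3LYP-D3(BJ)/def2-SVP, the saddle point's and those of the minima on both sides, the barrier in electronic energy above the separated molecules in the gas phase comes to 17.5 kcal/mol at B3LYP-D3(BJ)/def2-SVP, 19.9 kcal/mol at M06-2X/6-31G(d), 24.7 kcal/mol at M06-2X/def2-TZVP and 22.7 kcal/mol at ωB97X-D/def2-SVP.

The whole step is the remaining question, with the two separate starting molecules on one side and the relaxed ring on the other. The calculation opens this series with a reaction energy of -31.0 kcal/mol in electronic energy between the separate, relaxed molecules of the two sides at B3LYP-D3(BJ)/def2-SVP in the gas phase. The first single point brings a reaction energy of -41.3 kcal/mol in electronic energy between the separate, relaxed molecules of the two sides at M06-2X/6-31G(d)//B3LYP-D3(BJ)/def2-SVP in the gas phase. Next stands a reaction energy of -34.9 kcal/mol in electronic energy between the separate, relaxed molecules of the two sides at M06-2X/def2-TZVP//B3LYP-D3(BJ)/def2-SVP in the gas phase. The series closes with a reaction energy of -33.6 kcal/mol in electronic energy between the separate, relaxed molecules of the two sides at ωB97X-D/def2-SVP//B3LYP-D3(BJ)/def2-SVP in the gas phase.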